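`CC(C)(C)O[C:3](=[CH2:6])[CH-:8][N+:2]#[C:1]C`

A tert-butoxy group sits on C3 and a methyl group on C1 in the step `CC(C)(C)O[C:3](=[CH2:6])[CH-:8][N+:2]#[C:1]C>>CC(C)(C)O[C:3]1=[CH:8][N:2]=[C:1](C)[CH2:6]1`. As drawn, from left to right, this step is a 1,5-electrocyclisation of a C-vinyl nitrile ylide.

Which atoms carry the formal charges in the reactant, `[CH2:6]=[C:3]([CH-:8][N+:2]#[C:1]C)OC(C)(C)C`? N2 bears the positive charge and C8 the negative charge, and these two atoms are bonded to each other. C8 has one hydrogen and a bond to C3. N2 holds a triple bond to C1, whose remaining substituent is the methyl group.

What stands at the other end of the molecule? C3 carries the oxygen of the tert-butoxy group and a double bond to C6, and C6 is a methylene end with two hydrogens. Read from C6 through C3, C8 and N2 to C1, the reactant is an open chain of five atoms, and its two terminal atoms are unconnected.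

Which bonds change between the labelled atoms? C1-C6 forms, joining the two ends of that chain. C3-C6 drops to a single bond. C8-C3 rises to a double bond. No bond breaks.

What is new in the product, `C[C:1]1=[N:2][CH:8]=[C:3](OC(C)(C)C)[CH2:6]1`? It is a ring of five atoms, one nitrogen and four carbons, and it carries no formal charges. C1 now bears the methyl group, the new bond to C6 and a double bond to N2. C6 is now a ring methylene group, and C3 keeps the tert-butoxy group.

On geometries from B3LYP-D3(BJ)/def2-SVP throughout: electronic energies in the gas phase, with barriers from the reactant at its lowest located minimum. This step's barrier is 14.5 kcal/mol at B3LYP-D3(BJ)/def2-SVP and 13.6 kcal/mol at B3LYP-D3(BJ)/def2-TZVP: it moves by -0.9 kcal/mol. Its class, 66 steps computed alike, has a median of -0.7 kcal/mol for that change, with eight of ten from -1.2 kcal/mol to -0.5 kcal/mol: this step lies inside that span. Add the class's median to a barrier at B3LYP-D3(BJ)/def2-SVP: in eight of ten or more of these steps the sum lay within 0.5 kcal/mol of the barrier at B3LYP-D3(BJ)/def2-TZVP; on a next step of the class allow for as much. For this step too the sum came within the allowance: 13.8 kcal/mol, 0.2 kcal/mol from its barrier at B3LYP-D3(BJ)/def2-TZVP; with nothing added the two barriers lie 0.9 kcal/mol apart; this step is itself among the 66 steps counted.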